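`C/[CH:7]=[CH:8]/[CH:3]=[CH:1]\[CH:4]=[CH:9]/[CH3:6]>>C[CH2:7]/[CH:8]=[CH:3]\[CH:1]=[CH:4]/[CH:9]=[CH2:6]`

`c1ccc(/[CH:7]=[CH:8]/[CH:3]=[CH:1]\[CH:4]=[CH:9]/[CH3:6])cc1>>c1ccc([CH2:7]/[CH:8]=[CH:3]\[CH:1]=[CH:4]/[CH:9]=[CH2:6])cc1`

The two reactions drawn here belong to one class: read from left to right, each is a [1,7]-sigmatropic hydrogen shift.

What stays the same in the methyl member and the phenyl member is the reacting stretch of the molecule: seven carbons in a row, C7, C8, C3, C1, C4, C9 and C6, in an open chain with three double bonds, drawn at C8-C7, C1-C3 and C9-C4, joined by single bonds. C6 stands at the end of this stretch and carries three hydrogens, H6 among them. In both reactions the H6-C6 bond breaks and the H6-C7 bond forms. In the same step, C6-C9, C4-C1 and C3-C8 each rise to a double bond, while C9-C4, C1-C3 and C8-C7 each drop to a single bond. The one group that differs sits on C7, an atom that gains a bond: a methyl group in the methyl member, a phenyl ring in the phenyl member. Both products are again open-chain trienes, now with a methylene end at C6. In each, C7 has only single bonds and holds the former H6, one other hydrogen and the changed group, and it hangs on C8 as an ethyl group in the methyl member and as a benzyl group in the phenyl member.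

A gap is called only where it is larger than 1.0 kcal/mol; the energies in both media rest on the geometries optimised in the gas phase; electronic energy and the level B3LYP-D3(BJ)/def2-SVP apply to every barrier here; the two barriers have the same kind of zero: the reactant at its lowest located minimum. The barriers in the gas phase are 24.5 kcal/mol for the methyl member and 25.9 kcal/mol for the phenyl member: the methyl member has the lower barrier, by 1.4 kcal/mol. In a conductor-like polarizable continuum model of toluene one finds a barrier of 24.9 kcal/mol for the methyl member and of 26.4 kcal/mol for the phenyl member: the methyl member has the lower barrier, by 1.5 kcal/mol. With the change of medium the methyl member's barrier moves by +0.4 kcal/mol and the phenyl member's by +0.5 kcal/mol; with its sign, as the phenyl member's barrier less the methyl member's, the gap reads +1.4 kcal/mol and then +1.5 kcal/mol: a move of 0.1 kcal/mol. Over 169 counted pairs, made of 71 reactions of this class, the sizes of the moves have these medians: 0.3 kcal/mol for a barrier, 0.1 kcal/mol for a gap; for eight of ten gaps the move is 0.3 kcal/mol or less; where the gap is called in the gas phase, in 106 pairs, the order holds in the conductor-like model of toluene in 102, turns in none and is too close to call in 4; this pair is one of those counted. With a further pair of the class in view, the gap in the gas phase carries over to the conductor-like model of toluene as it is, within 0.3 kcal/mol in eight cases of ten; against a gap's 0.1 kcal/mol, a barrier's own median move is 0.3 kcal/mol: twice as much or more; these numbers are on the change of medium alone, not on how true the continuum model is. Here the gap moves by 0.1 kcal/mol, which is within the allowance of 0.3 kcal/mol; the order of the two holds, with the methyl member the lower in the gas phase as in the conductor-like model of toluene.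

How often such an estimate holds was counted on some computed cases of the class; for further cases it may hold less often.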